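`C[C:6]1=[C:1](C(F)(F)F)[CH2:2][C:5](=[O:4])[CH2:8]1>>C[C:6]([C:1](C(F)(F)F)=[CH2:2])=[CH2:8].[C-:5]#[O+:4]`

`C[C:6]1=[C:1](c2ncco2)[CH2:2][C:5](=[O:4])[CH2:8]1>>C[C:6]([C:1](c1ncco1)=[CH2:2])=[CH2:8].[C-:5]#[O+:4]`

As drawn, from left to right, either reaction is a cheletropic loss of carbon monoxide from a cyclic ketone to a diene.

Both reactions start from one ring skeleton: a cyclic ketone of five carbon atoms with one carbon-carbon double bond in the ring and a methyl group on that double bond. The ring runs from C1 through C2, C5, C8 and C6 back to C1. C5 is the carbonyl carbon, double-bonded to O4; C2 and C8 are the methylene carbons bonded to it; C1 and C6 share the ring double bond, and C6 carries the methyl group. In both reactions C2-C5 and C8-C5 break, and no new bond forms between atoms that were apart. C2-C1 rises to a double bond, C6-C8 rises to a double bond, and C1-C6 drops to a single bond. C5 departs with O4, and the bond between them goes from double to triple as drawn. The one group that is changed stands on C1. In the trifluoromethyl member it is a carbon bearing three fluorine atoms; in the oxazol-2-yl member it is a five-membered ring of oxygen, nitrogen and carbon atoms, bonded through the carbon between oxygen and nitrogen. C1 is next to C2, an atom that loses its bond to C5. The products are carbon monoxide and an open-chain diene with methylene ends at C2 and C8 and the changed group on C1.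

Gaps of 1.0 kcal/mol or less are left uncalled; both media use one set of geometries, optimised in the gas phase; all barriers here are electronic energies from one level, B3LYP-D3(BJ)/def2-SVP; the zero of both barriers is the reactant at its lowest located minimum.

The barriers in the gas phase are 55.1 kcal/mol for the trifluoromethyl member and 56.8 kcal/mol for the oxazol-2-yl member; between the two lies a gap of 1.7 kcal/mol, the trifluoromethyl member being the lower.

In a conductor-like polarizable continuum model of acetonitrile one finds a barrier of 57.6 kcal/mol for the trifluoromethyl member and of 59.3 kcal/mol for the oxazol-2-yl member; the gap is 1.7 kcal/mol, and the lower barrier is the trifluoromethyl member's.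

The change from the gas phase to the conductor-like model of acetonitrile moves the trifluoromethyl member's barrier by +2.5 kcal/mol and the oxazol-2-yl member's by +2.5 kcal/mol: taken as the oxazol-2-yl member's barrier less the trifluoromethyl member's, the gap is +1.7 kcal/mol before the change and after, the same to the tenth.

Taking the counted pairs of the class together, 320 pairs of 264 reactions, a single barrier moves by a median of 2.0 kcal/mol, the gap of a pair by a median of 0.3 kcal/mol, signs left aside; eight of ten gaps stay within 0.6 kcal/mol; of the 131 pairs whose gap is called in the gas phase, the order in the conductor-like model of acetonitrile is the same in 116, the reverse in none and too close to call in 15; this pair is among those counted.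

With a further pair of the class in view, carry the gap over from the gas phase to the conductor-like model of acetonitrile unchanged and allow 0.6 kcal/mol, which covers eight cases of ten; the barriers themselves move at least twice as far: 2.0 kcal/mol in the median against 0.3 kcal/mol; the 0.6 kcal/mol comes from the spread of the gaps' moves and says nothing of the error of the continuum model.

Worked on this pair: a move of 0.0 kcal/mol, within the allowance of 0.6 kcal/mol; the pair's order holds: the trifluoromethyl member has the lower barrier in the gas phase and in the conductor-like model of acetonitrile.

How often such an estimate holds was counted on some computed cases of the class; for further cases it may hold less often.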